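Propyl member: `CCC[C-:3]([C:5](C)=[CH2:1])[N+:4](C)=[CH2:2]>>CCC[C:3]1=[C:5](C)[CH2:1][CH2:2][N:4]1C`

3-chlorophenyl member: `C[C:5](=[CH2:1])[C-:3](c1cccc(Cl)c1)[N+:4](C)=[CH2:2]>>C[C:5]1=[C:3](c2cccc(Cl)c2)[N:4](C)[CH2:2][CH2:1]1`

The two reactions drawn here belong to one class: read from left to right, each is a 1,5-electrocyclisation of a C-vinyl azomethine ylide.

Same in both: an open chain of five atoms, C1, C5, C3, N4, C2, with a methylene at each end. C3 carries the formal negative charge and N4 the formal positive charge. N4 also bears a methyl group and is double-bonded to the methylene C2. C3 is joined to C5, which bears a methyl group and is double-bonded to the methylene C1. The bond changes are the same in both members too: the two methylene ends link up and C2-C1 forms; no bond breaks. C3-C5 rises to a double bond. N4-C2 drops to a single bond, and so does C5-C1. The one group that is changed sits on C3: a straight propyl chain in the propyl member, a phenyl ring with chlorine meta to C3 in the 3-chlorophenyl member. C3 is an atom of the C3-C5 bond, and it stands two bonds from C2 and two bonds from C1, the atoms of the new bond. Each product is a neutral five-membered ring with one nitrogen in it. Its ring atoms are N4, C2, C1, C5 and C3, and the methyl groups on N4 and C5 stay in place as drawn.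

No lower barrier is named where the two lie within 1.0 kcal/mol; for either member a barrier is the height above the reactant at its lowest located minimum; electronic energy and the gas phase apply to every barrier here; both levels use one set of geometries, optimised at B3LYP-D3(BJ)/def2-SVP.

The barriers at B3LYP-D3(BJ)/def2-SVP are 8.8 kcal/mol for the propyl member and 11.1 kcal/mol for the 3-chlorophenyl member: the two lie 2.3 kcal/mol apart, and the propyl member has the lower barrier.

For the propyl member the barrier at B3LYP-D3(BJ)/def2-TZVP is 9.5 kcal/mol, for the 3-chlorophenyl member it is 11.6 kcal/mol: the two lie 2.1 kcal/mol apart, and the propyl member has the lower barrier.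

Going from B3LYP-D3(BJ)/def2-SVP to B3LYP-D3(BJ)/def2-TZVP, the barrier of the propyl member moves by +0.7 kcal/mol, that of the 3-chlorophenyl member by +0.5 kcal/mol; with its sign, as the 3-chlorophenyl member's barrier less the propyl member's, the gap reads +2.3 kcal/mol and then +2.1 kcal/mol: a move of 0.2 kcal/mol.

With 141 pairs of 99 reactions of this class counted, a gap moves by 0.2 kcal/mol in the median where a barrier moves by 0.7 kcal/mol (sizes alone), and by 0.4 kcal/mol or less in eight pairs of ten; where the gap is called at B3LYP-D3(BJ)/def2-SVP, in 72 pairs, the order holds at B3LYP-D3(BJ)/def2-TZVP in 64, turns in none and is too close to call in 8; this pair is among those counted.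

When a further pair of the class is taken up, take the gap at B3LYP-D3(BJ)/def2-SVP as the estimate of the gap at B3LYP-D3(BJ)/def2-TZVP, usually to within 0.4 kcal/mol; the barriers themselves move at least twice as far: 0.7 kcal/mol in the median against 0.2 kcal/mol; these numbers are on the change of level alone, not on how true either level is.

This pair's own move of the gap, 0.2 kcal/mol, lies within the 0.4 kcal/mol that covers eight cases of ten; the pair's order holds: the propyl member has the lower barrier at B3LYP-D3(BJ)/def2-SVP and at B3LYP-D3(BJ)/def2-TZVP.

How often such an estimate holds was counted on some computed cases of the class; for further cases it may hold less often.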